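We write the molecule on the board: `N[C@H:2]([C:1](=O)[N:5]1[CH2:4][CH2:7][CH:8]([CH2:9][CH2:3]1)[c:6]1onc(-c2cccs2)n1)CC(C)C`. We start at the branched alkyl end, where two methyl groups share one carbon, and walk along a methylene group to C2, which carries the free amine. C2 is bonded to C1, the carbonyl carbon, and the amide bond C1-N5 takes us into the ring. Behind both geometries and energies stands the neural network potential OrbMol v2. From N5 we go round through C3, C9, C8, C7 and C4 and back to N5, and these are the atoms that move. No bond forms or breaks: this is a piperidine ring moving out of its chair. C8 is the one ring carbon with a substituent, an oxadiazole attached through C6, and that oxadiazole carries a thiophene on its far side. C6 on C8 is equatorial in the starting chair. The drawing leaves us several questions. Which form does the ring reach? How far does it pucker on the way? Does N5 keep its three bonds in one plane, and does the amide tilt about C1-N5? What does the climb cost, and where does the end lie? We take the shapes first. The two minima are a chair and a twist-boat. The ring's puckering amplitude is 0.56 Å in the chair, 0.61 Å in the transition structure and 0.76 Å in the twist-boat. The total of the bond angles around N5 reads 360° in the transition structure, against about 360° in the chair and about 360° in the twist-boat. At the transition state the tilt about C1-N5, counted from flat, comes to about 5°. The potential stands in for ωB97M-V in def2-TZVPD. Now we turn to the energy profile. Barriers count from the starting form, in gas-phase electronic energy. The path crosses a saddle point 8.0 kcal/mol above the start. The path was followed from a single initial conformer. The end lies 5.0 kcal/mol above the start, and the profile carries a barrier of 3.0 kcal/mol for the way back. The step stops short of the opposite chair, which was not calculated.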